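The forecaster pictured a concerted extrusion on seeing the ring: the cyclic sulfone should lose sulfur dioxide in one event and open into a conjugated diene. The reactant is `O=[S:2]1(=O)[CH2:1][CH:9]=[CH:8][C@H:6]1Oc1ccccc1`, a ring of five atoms. S2 bears two oxygens and is bonded to C1 and C6. C1 is a methylene, C6 carries the phenoxy group, and a double bond joins C9 and C8. The products are `O=[S:2]=O` and the diene `[CH2:1]=[CH:9]/[CH:8]=[CH:6]\Oc1ccccc1`. The sulfur leaves with both of its oxygens, and C1-S2 and C6-S2 break. C1-C9 rises to a double bond, C8-C6 rises to a double bond, and C9-C8 drops to a single bond. Read along the new chain, the atoms run C1, C9, C8 and C6, and the phenoxy oxygen stays on C6.

The forecaster reasoned that the two ends of the ring should behave differently. It argued that an oxygen lone pair on C6 should stabilise positive or radical character at that carbon. It also argued that donation from that lone pair should weaken C6-S2 in the starting ring. The forecaster concluded that the transition state should be asynchronous, with C6-S2 stretched further than C1-S2. It reasoned that both bonds should still be elongated, because the reorganisation of the electrons would require it. The forecaster judged each length from a normal carbon-sulfur distance.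

The forecaster assumed that the unsubstituted ring would offer the starting value for the barrier. It reasoned that the phenoxy group at C6 should bring that value down, and it argued that conjugation of the oxygen lone pair with the new diene should help as well. The forecaster pictured both bonds stretched and the diene short of planar at the saddle point, and it judged the transition state central.

The first question for the calculation is the shape of the reaction coordinate. In the calculation, the path has a single stage. The bonds at sulfur are the place to begin. The optimised reactant has C1-S2 at 1.84 Å at the reactant end of the path and C6-S2 at 1.90 Å. At the saddle point the structure has C1-S2 at 2.11 Å at the transition state. The forecast of 2.30 Å for C1-S2 came out 0.19 Å too long. For the other breaking bond the same structure has C6-S2 at 2.45 Å. The forecast of 2.55 Å for C6-S2 came out 0.10 Å too long, which counts as a hit.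

Lengths are one description of the saddle point, and the electron distribution is another. Bond orders are Wiberg bond orders in the IAO basis and charges are IAO charges, at B3LYP-D3(BJ)/def2-SVP. The two breaking bonds carry a bond order of 0.49 for C1-S2 at the transition state and a bond order of 0.28 for C6-S2. Along the carbon chain, the saddle point shows a bond order of 1.25 for C1-C9, a bond order of 1.28 for C8-C6 and a bond order of 1.59 for C9-C8. On the atoms themselves, S2 carries a charge of 1.85 e on S2 at the reactant end of the path and a charge of 1.52 e on S2 at the transition state. The methylene carbon C1 carries a charge of -0.44 e on C1 at the reactant end of the path and a charge of -0.38 e on C1 at the transition state.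

Where does the saddle point stand between the two ends? On the scale from reactant to product, C1-S2 stands at 37% of its change in bond order. On the same scale, C6-S2 stands at 58% of its change in bond order. Over the pair, the two breaking bonds have made 47% of their change in bond order on average, and the structure has a synchronicity of 0.77 at the transition state. The blind forecast that the transition state would be central holds: the transition state is central.

The remaining question is the height of the climb. What follows is electronic energy at ωB97M-V/def2-TZVP on geometries from B3LYP-D3(BJ)/def2-SVP in the gas phase wherever nothing else is named, with each barrier counted from the minimum at the reactant end of the path. For the step as a whole, the calculation yields a reaction energy in electronic energy between the minima at the two ends of the path at ωB97M-V/def2-TZVP//B3LYP-D3(BJ)/def2-SVP in the gas phase that comes to 7.9 kcal/mol. The surroundings are one further question, taken up with four continuum treatments. With the first of them, going from the gas phase to a conductor-like polarizable continuum model of acetonitrile at B3LYP-D3(BJ)/def2-SVP, in electronic energy, moves the barrier, counted from the reactant at its lowest located minimum, by 0.2 kcal/mol, which counts as about the same. With the second, going from the gas phase to the SMD (solvation model based on density) continuum model of acetonitrile at B3LYP-D3(BJ)/def2-SVP, in electronic energy, moves the barrier, counted from the reactant at its lowest located minimum, by 0.3 kcal/mol, which counts as about the same. With the third, going from the gas phase to a conductor-like polarizable continuum model of toluene at B3LYP-D3(BJ)/def2-SVP, in electronic energy, moves the barrier, counted from the reactant at its lowest located minimum, by 0.1 kcal/mol, which counts as about the same. With the fourth, going from the gas phase to the SMD (solvation model based on density) continuum model of toluene at B3LYP-D3(BJ)/def2-SVP, in electronic energy, moves the barrier, counted from the reactant at its lowest located minimum, by 0.1 kcal/mol, which counts as about the same. Now the barrier itself: with the saddle point and the minima on both sides kept as optimised at B3LYP-D3(BJ)/def2-SVP, the barrier in electronic energy above the minimum at the reactant end of the path in the gas phase comes to 17.1 kcal/mol at B3LYP-D3(BJ)/def2-SVP, 19.6 kcal/mol at B3LYP/6-31G(d), 19.5 kcal/mol at B3LYP-D3(BJ)/6-31G(d), 25.5 kcal/mol at ωB97X-D/6-311+G(d,p) and 29.9 kcal/mol at ωB97M-V/def2-TZVP. The blind forecast of 30.0 kcal/mol for the barrier in electronic energy above the minimum at the reactant end of the path at ωB97M-V/def2-TZVP//B3LYP-D3(BJ)/def2-SVP in the gas phase came out 0.1 kcal/mol too high, which counts as a hit.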